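Groups on the reacting atoms, read straight off the drawing: `COC(=O)[C:5]#[N+:7][N-:3]C.C1C[C:6](=[O:1])C1>>COC(=O)[C:5]1=[N:7][N:3](C)[C:6]2(CCC2)[O:1]1`. C5 carries the methyl ester group, N3 carries a methyl group, and C6 sits in a four-membered carbon ring. The step drawn here, read from left to right, is a 1,3-dipolar cycloaddition of a nitrile imine to a carbonyl group.

Note to self on the left-hand molecule: the nitrile imine is a chain of three atoms, C5, N7 and N3. C5 is bonded to the ester carbon and triple-bonded to N7. N7 holds the formal plus charge and bears no group at all. N3, singly bonded to N7, holds the formal minus charge. The chain therefore has two ends, C5 and N3, with N7 in the middle.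

The other molecule is cyclobutanone. C6 is the carbonyl carbon, flanked by two methylene groups of the ring, and it carries no hydrogen. O1 is the carbonyl oxygen, with nothing else on it.

Two bonds form, and each joins one end of the chain to one end of the carbonyl group. C5-O1 puts the ketone oxygen on the ester-bearing carbon. N3-C6 puts the methylated nitrogen on the ring carbon. So the carbon of the chain pairs with oxygen, and the nitrogen pairs with carbon. No bond breaks. C5-N7 drops to a double bond, and O1-C6 drops to a single bond.

New in the product is a five-membered ring of O1, C5, N7, N3 and C6, with no formal charges left on the nitrogens. C6 is now a spiro centre, shared with the four-membered ring.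

On geometries from B3LYP-D3(BJ)/def2-SVP throughout: electronic energies in the gas phase, with barriers from the separated molecules. 5.9 kcal/mol at B3LYP-D3(BJ)/def2-SVP, 10.1 kcal/mol at ωB97M-V/def2-TZVP: this step's barrier moves by +4.2 kcal/mol between the two. Over 44 steps of the class, computed alike, that change has a median of +2.4 kcal/mol; its middle eight tenths run from +1.6 kcal/mol to +4.6 kcal/mol: this step lies inside that span. For a next step of this class computed alike: add the class's median to the barrier at B3LYP-D3(BJ)/def2-SVP and allow for 2.2 kcal/mol: in eight of ten or more of these steps the sum lay that near the barrier at ωB97M-V/def2-TZVP. For this step the sum is 8.3 kcal/mol and the barrier at ωB97M-V/def2-TZVP 10.1 kcal/mol: 1.8 kcal/mol apart, within the allowance; with nothing added the two barriers lie 4.2 kcal/mol apart; this step is one of the 44 steps counted.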